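Bonds to make and break, read off the labels in `CC(=O)[CH:7]=[N+:9]=[N-:4].COC[C:3](C)=[S:1]>>COC[C@@:3]1(C)[N:4]=[N:9][C@H:7](C(C)=O)[S:1]1`. As drawn, from left to right, this step is a 1,3-dipolar cycloaddition of a diazo compound to a thiocarbonyl group. Two bonds form: C7-S1 and N4-C3. None is lost outright; C7-N9 drops to a single bond, and S1-C3 drops to a single bond. The diazo compound `CC(=O)[CH:7]=[N+:9]=[N-:4]` has a chain of three atoms, C7, N9 and N4, with the formal plus charge on N9 and the formal minus charge on N4, the terminal nitrogen. C7 carries one hydrogen and an acetyl group, whose carbonyl carbon is bonded straight to C7. The thioketone `COC[C:3](C)=[S:1]` has S1 double-bonded to C3, and C3 carries a methyl group and a methoxymethyl group, with the ether oxygen one carbon away from C3. New in the product `COC[C@@:3]1(C)[N:4]=[N:9][C@H:7](C(C)=O)[S:1]1` is a neutral ring of five atoms, running C3, N4, N9, C7, S1 and back to C3. C3 now bears S1, N4, the methyl group and the methoxymethyl group; C7 now bears S1, N9, the hydrogen and the acetyl group, and both carbons are stereocentres as drawn.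

In this class two molecules meet at the saddle point; level, geometries and harmonic frequencies: B3LYP-D3(BJ)/def2-SVP, gas phase; both barriers count from the separated molecules. Zero-point energy is what a molecule's vibrations keep at absolute zero; a barrier takes in its change from starting point to saddle point. This step's barrier: 4.7 kcal/mol in electronic energy, 6.0 kcal/mol with zero-point energy; the correction is +1.3 kcal/mol. Among 44 steps of this class the correction runs from +1.0 kcal/mol to +1.8 kcal/mol in four cases of five, with +1.4 kcal/mol as its median; the step told here lies inside that range. The rule to carry over: electronic barrier plus 1.4 kcal/mol gives the barrier with zero-point energy, within 0.4 kcal/mol for at least four in five counted steps. Tried on this step: 4.7 kcal/mol and 1.4 kcal/mol add up to 6.1 kcal/mol; the calculation gives 6.0 kcal/mol: 0.1 kcal/mol off, inside the margin.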